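Which groups sit on the reacting atoms? Read them off the drawing: `COC[C:6]1([N+:9](=[O:4])[O-:5])CCC[CH2:1]1>>COC[C:6]1=[CH:1]CCC1.[N:9](=[O:4])[OH:5]`. The step drawn here, read from left to right, is a five-centre loss of nitrous acid from a nitroalkane.

What do you see in the reactant, `COC[C:6]1([N+:9](=[O:4])[O-:5])CCC[CH2:1]1`? You see a five-membered carbon ring in which one ring carbon, C6, carries two substituents: a methoxymethyl group and the nitro group, attached through N9. C6 bears no hydrogen at all. Its ring neighbour C1 is a methylene carbon, and one of its two hydrogens is named H1. And the nitro group? N9 carries a formal positive charge, with a double bond to O4 and a single bond to O5, and O5 carries the formal negative charge.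

Which bonds change? H1-C1 breaks and H1-O5 forms, and C6-N9 breaks as well. What comes off the ring is `[O:4]=[N:9][OH:5]`, a neutral molecule in which O5 bears the former H1. What is new in the ring? In `COC[C:6]1=[CH:1]CCC1`, C1-C6 rises to a double bond; C6 now bears the methoxymethyl group and C1 one hydrogen.

In this class one molecule passes through the saddle point; level, geometries and harmonic frequencies: B3LYP-D3(BJ)/def2-SVP, gas phase; both barriers count from the reactant at its lowest located minimum. Vibrations keep half a quantum each even at absolute zero: the zero-point energy; its change on the way to the saddle point goes into the barrier. This step's barrier: 40.9 kcal/mol in electronic energy, 35.7 kcal/mol with zero-point energy; the correction is -5.2 kcal/mol. 94 steps counted for the class: a median correction of -5.3 kcal/mol, four in five between -5.5 kcal/mol and -4.9 kcal/mol; this step's correction lies inside that range. The class's lesson for a further step: electronic barrier less 5.3 kcal/mol for the barrier with zero-point energy; a margin of 0.4 kcal/mol covered at least four in five counted steps. 40.9 kcal/mol less 5.3 kcal/mol leaves 35.6 kcal/mol; computed: 35.7 kcal/mol; the gap, 0.1 kcal/mol, lies inside the margin.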